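The whole step is drawn in `CC[S+:3]([CH2:1][CH3:9])[CH-:5]c1ccc(Br)cc1>>[CH2:9]=[CH2:1].CC[S:3][CH2:5]c1ccc(Br)cc1`. Sulfur S3 carries a formal positive charge and three carbon groups: an ethyl group that takes no part in the change, a second ethyl group attached through its methylene carbon C1, and C5, which carries a formal negative charge and bears a para-bromophenyl ring. C1 stands alpha to the sulfur and C9, the methyl carbon of the same ethyl group, stands beta; H9 is one of the hydrogens on C9. Going from C5 through S3, C1 and C9 to H9 passes five atoms. Reading the two sides against each other, H9-C5 forms, H9-C9 breaks and C1-S3 breaks, while C9-C1 rises to a double bond. C1 and C9 leave as the alkene. S3 keeps the other ethyl group and C5, and both formal charges disappear in the neutral sulfide, where C5 has become a methylene carbon bearing the ring. No bond of the ring changes, and the bromine stays in place.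

As drawn, from left to right, this step is an alpha',beta elimination of a free sulfonium ylide over five centres, the ylide carbon taking the beta hydrogen, giving an alkene and a sulfide.

The saddle point and the minima on both sides were optimised at B3LYP-D3(BJ)/def2-SVP in gas phase. On those geometries, B3LYP/6-31G(d) and ωB97X-D/def2-SVP are single points. How high is the barrier of this step? How far does that number differ from one of these levels to the next? And what energy separates the two sides of the equation?

Unless the sentence names something else, read every energy as electronic energy at B3LYP-D3(BJ)/def2-SVP in the gas phase and every barrier as measured from the reactant at its lowest located minimum. The shifts come first. With B3LYP-D3(BJ)/def2-SVP as the reference, B3LYP/6-31G(d)//B3LYP-D3(BJ)/def2-SVP gives a barrier, counted from the reactant at its lowest located minimum, that is 2.1 kcal/mol higher, in electronic energy in the gas phase. For the remaining single-point level, with B3LYP-D3(BJ)/def2-SVP as the reference, ωB97X-D/def2-SVP//B3LYP-D3(BJ)/def2-SVP gives a barrier, counted from the reactant at its lowest located minimum, that is 5.5 kcal/mol higher, in electronic energy in the gas phase.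

As for the barriers themselves, with the saddle point and the minima on both sides kept as optimised at B3LYP-D3(BJ)/def2-SVP, the barrier in electronic energy above the reactant at its lowest located minimum in the gas phase comes to 13.8 kcal/mol at B3LYP-D3(BJ)/def2-SVP, 15.9 kcal/mol at B3LYP/6-31G(d) and 19.3 kcal/mol at ωB97X-D/def2-SVP.

Now the two sides of the equation, each taken as relaxed molecules. The calculation assigns the step a -19.4 kcal/mol reaction energy at B3LYP-D3(BJ)/def2-SVP in the gas phase, in electronic energy, between the separate, relaxed molecules of the two sides. Beside it stands a -25.4 kcal/mol reaction energy at B3LYP/6-31G(d)//B3LYP-D3(BJ)/def2-SVP in the gas phase, in electronic energy, between the separate, relaxed molecules of the two sides. The third entry is a -20.6 kcal/mol reaction energy at ωB97X-D/def2-SVP//B3LYP-D3(BJ)/def2-SVP in the gas phase, in electronic energy, between the separate, relaxed molecules of the two sides.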